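A forecaster working blind could see the structures, the bonds that change, the level and the medium, and it could see no number of the calculation. The reaction as drawn is `[F:5][C:3][F:7].CC(C)(c1ccccc1F)[C:6]#[CH:2]>>CC(C)(c1ccccc1F)[C:6]1=[CH:2][C@@:3]1([F:5])[F:7]`. The step drawn here, read from left to right, is an addition of a singlet carbene to an alkyne (a cyclopropene forms). Partner A is `[F:5][C:3][F:7]`, which bears C3, F5 and F7, and partner B is `[CH:2]#[C:6]C(C)(C)c1ccccc1F`, which bears C2 and C6. In the drawing, C3 carries F5 and F7 and nothing else. C2 is the terminal carbon of the triple bond and bears a hydrogen. C6 bears a quaternary carbon with two methyl groups and a phenyl ring, and that ring has a fluorine ortho to the point of attachment. Two bonds form, C3-C2 and C3-C6. C2-C6 is drawn as a triple bond on the left and as a double bond on the right. The product holds a three-membered ring with one double bond and one carbon that carries two fluorines.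

The forecaster reasoned that the fluorine lone pairs would donate into the empty orbital of the carbene carbon. It concluded that this carbene would be less reactive than a bare or alkyl carbene. The forecaster thought that an alkyne would be a poorer partner than an alkene because its π system should be held more tightly. Both factors were expected to push the barrier up. The forecaster also reasoned that a strongly exothermic step and a carbene that stays electrophilic would limit that barrier.

For the geometry, the two ends of the alkyne were expected to behave differently. The forecaster pictured the empty orbital of the carbene approaching the π cloud. It reasoned that emerging partial positive character would be best placed on the substituted carbon C6, so the bond to C2 should be the shorter of the two at the transition state. The quaternary neighbour of C6 was expected to reinforce the same bias. The forecaster concluded that the geometry should be clearly asynchronous.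

The last question was the position of the saddle point on the path. The forecaster reasoned that an exothermic step would leave the carbene only weakly perturbed there. It expected the alkyne to stay close to linear and the forming bonds to be long, which would place the transition state early.

The calculation opens with the shape of the path: along the path the bonds change in one stage. For the energies, the level is ωB97M-V/def2-TZVP//B3LYP-D3(BJ)/def2-SVP in the gas phase and the energies are given in electronic energy, unless something else is named; a barrier is counted from the separated molecules. The step as a whole carries a reaction energy of -50.6 kcal/mol in electronic energy between the separate, relaxed molecules of the two sides at ωB97M-V/def2-TZVP//B3LYP-D3(BJ)/def2-SVP in the gas phase.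

What does it cost to bring the two partners to the saddle point? The electronic distortion energy of partner A at B3LYP-D3(BJ)/def2-SVP in the gas phase, 0.6 kcal/mol, is smaller than that of partner B, 8.4 kcal/mol. The balance of the two distortions and the attraction between the partners comes out as follows: the 0.6 kcal/mol of electronic energy to distort partner A, the 8.4 kcal/mol of electronic energy to distort partner B and the electronic interaction energy of -3.9 kcal/mol between them add up to the barrier of 5.1 kcal/mol in electronic energy above the separated molecules at B3LYP-D3(BJ)/def2-SVP in the gas phase. The surrounding medium is the next question. Going from the gas phase to a conductor-like polarizable continuum model of acetonitrile at B3LYP-D3(BJ)/def2-SVP, in electronic energy, moves the barrier, counted from the separated molecules, by 0.3 kcal/mol, which counts as about the same. A second continuum treatment enters here: going from the gas phase to the SMD (solvation model based on density) continuum model of acetonitrile at B3LYP-D3(BJ)/def2-SVP, in electronic energy, lowers the barrier, counted from the separated molecules, by 1.9 kcal/mol.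

How high is the barrier itself? The barrier in electronic energy above the separated molecules in the gas phase, always with the saddle point and the minima on both sides as optimised at B3LYP-D3(BJ)/def2-SVP, comes to 5.1 kcal/mol at B3LYP-D3(BJ)/def2-SVP, 4.2 kcal/mol at B3LYP-D3(BJ)/6-31G(d), 8.6 kcal/mol at M06-2X/6-311+G(d,p), 8.9 kcal/mol at ωB97X-D/def2-SVP and 11.7 kcal/mol at ωB97M-V/def2-TZVP. The blind forecast of 12.0 kcal/mol for the barrier in electronic energy above the separated molecules at ωB97M-V/def2-TZVP//B3LYP-D3(BJ)/def2-SVP in the gas phase lies 0.3 kcal/mol over the calculated value and counts as a hit.

The optimised saddle point then answers the question of the two forming bonds. Its structure has C3-C2 measuring 2.53 Å at the transition state. The forecast of 2.15 Å for C3-C2 is 0.38 Å shorter than the calculated value. The same structure has C3-C6 measuring 1.96 Å. The forecast of 2.55 Å for C3-C6 is 0.59 Å longer than the calculated value. The forecast that the bond to C2 would be the shorter of the two does not hold at this saddle point. The finished ring has C3-C2 measuring 1.45 Å at the product end of the path and C3-C6 measuring 1.45 Å.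

Turning to the bonding, charges are IAO charges and bond orders are Wiberg bond orders in the IAO basis, at B3LYP-D3(BJ)/def2-SVP. The saddle point has a C3-C2 bond order of 0.35 at the transition state and a C3-C6 bond order of 0.41. Between the two alkyne carbons stands a C2-C6 bond order of 2.48. In terms of progress, C3-C2 stands at 33% of its change in bond order, and C3-C6 stands at 40% of its change in bond order. The pair of bonds shows a synchronicity of 0.90 at the transition state. Taken as a mean, the two forming bonds have made 36% of their change in bond order on average at the transition state. The blind forecast that the transition state would be early holds: the transition state is early.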